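Groups on the reacting atoms, straight from the drawing: `CS(=O)(=O)[C:2]([CH:3]=[CH2:9])=[CH2:8].O=C[C:6](Cl)=[CH2:5]>>CS(=O)(=O)[C:2]1=[CH:3][CH2:9][C@@:6](Cl)(C=O)[CH2:5][CH2:8]1` In the first molecule C2 carries the methylsulfonyl group and is double-bonded to the methylene carbon C8. Its other neighbour, C3, bears one hydrogen and is double-bonded to the methylene carbon C9. This molecule is an open-chain diene running C8, C2, C3, C9, with its one substituent on the inner carbon C2. The second molecule is the alkene: C6 carries a chlorine and a formyl group, and C5, at the other end of the double bond, is a plain methylene. Two bonds form: C9-C6 at one end of the diene and C8-C5 at the other. C6-C5 drops to a single bond, C9-C3 and C2-C8 drop to single bonds, and C3-C2 rises to a double bond. The transition state is the endo one, with formyl as the reference group. The product has a new six-membered carbon ring. In it C6 is a ring carbon bearing the chlorine and the formyl group, and C5, C8 and C9 are ring methylenes. Of this reaction's class 42 reactions are computed by us and summarised on a card (the numbers of one class's reactions, counted together); each is, as drawn, a Diels-Alder reaction; without exception they pair a 2-substituted open-chain diene with a 1,1-disubstituted alkene; where a reaction has more than one path, the card counts the one that puts the dienophile's carbonyl, cyano or nitro group endo (under the diene, towards its two inner carbons) and places the carbon that bears it 1,4 to the diene's substituted carbon on the new ring. Measured from the separated molecules, every barrier here is an electronic energy at ωB97M-V/def2-TZVP//B3LYP-D3(BJ)/def2-SVP in the gas phase. 16.1 kcal/mol is the card's median barrier, and 12.9 kcal/mol to 18.7 kcal/mol holds eight of ten of its barriers. As an estimate for a member left out, the median of the others has a mean absolute error of 1.8 kcal/mol; for 60% of the members it lies within two kcal/mol. For this reaction, left out of the count, the card says 16.2 kcal/mol. For this reaction the calculation gives a barrier of 12.9 kcal/mol. That lies at the lower edge of the span of the card's middle eight tenths, within 0.1 kcal/mol of that end. Estimate and calculation lie 3.3 kcal/mol apart, the estimate too high; on the mean the card errs by 1.8 kcal/mol, so this miss is the larger. At the saddle point, the card has C9-C6 between 2.52 Å and 2.87 Å in eight of ten reactions and estimates 2.69 Å; calculated: 2.73 Å; the card has C8-C5 between 1.97 Å and 2.08 Å in eight of ten reactions and estimates 2.02 Å; calculated: 2.01 Å. Of the two forming bonds, estimate and calculation have the same one as the longer: C9-C6.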